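The forecaster could see the structures, the bonds that change, the level and the medium. It could see no number of the calculation.

What is on the page? The reaction as drawn is `CC(=O)[N-:7][N+:9](C)=[CH2:4].C[C:1](C=O)=[CH2:5]>>CC(=O)[N:7]1[N:9](C)[CH2:4][C@@:1](C)(C=O)[CH2:5]1`. As drawn, from left to right, this step is a 1,3-dipolar cycloaddition of an azomethine imine to an alkene. Partner A is `[CH2:4]=[N+:9](C)[N-:7]C(C)=O`, which bears C4, N7 and N9, and partner B is `[CH2:5]=[C:1](C)C=O`, which bears C1 and C5. N7 carries the acetyl group and a formal negative charge. N9 carries a methyl group, a formal positive charge and the double bond to C4. In partner B, C1 carries a methyl group and the formyl group and is double-bonded to C5. Two bonds form, C4-C1 and N7-C5. C4-N9 and C1-C5 each drop to a single bond. The product holds a ring of five atoms.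

What shape should the transition state have? The forecaster reasoned that charge would pass from the lone pair of N7 into the alkene. It expected N7-C5 to be the shorter forming bond, with C4-C1 lagging at the carbon that becomes quaternary. The forecaster concluded that long forming bonds should mean an early transition state.

How high should the climb be? The forecaster thought the acetyl group on N7 would make the dipole a weaker nucleophile and raise the barrier. The formyl group should lower it, while the methyl group on C1 should add a cost. The forecaster judged that these effects would balance out at one figure for the barrier.

Now the calculation. What does the saddle point look like? The exo structure, with the formyl group s-trans to the C1-C5 double bond, has a single imaginary frequency of 299i cm-1. Its carbon-carbon contact is a C4-C1 distance of 2.38 Å at the transition state. The forecast of 2.50 Å for C4-C1 is 0.12 Å longer than the calculated value and counts as a hit. On the nitrogen side the optimised structure has an N7-C5 distance of 2.08 Å. The forecast of 2.12 Å for N7-C5 is 0.04 Å longer than the calculated value and counts as a hit. The path ends with a C4-C1 distance of 1.56 Å at the product end of the path and an N7-C5 distance of 1.47 Å.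

How far have the bonds come by the saddle point? The bond orders are of Wiberg's kind, in the IAO basis and the charges are IAO charges, at B3LYP-D3(BJ)/def2-SVP. The forming bonds show C4-C1 with a bond order of 0.26 at the transition state and N7-C5 with a bond order of 0.40. The bonds drawn double in the reactants show C4-N9 with a bond order of 1.45 and C1-C5 with a bond order of 1.43. C4-C1 has made 28% of its change in bond order, and N7-C5 has made 40% of its change in bond order. On average the two forming bonds stand at 34% of their change in bond order. The pair of forming bonds has a synchronicity of 0.82 at the transition state. On the place of this structure along the path, the blind forecast that the transition state would be early holds: this is an early transition state.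

Which way has charge moved by then? Partner A has given up 0.13 e of charge at the transition state, and partner B has taken up 0.13 e of charge at the transition state.

Which pair of frontier orbitals lies closer? Partner A offers the HOMO of partner A at -6.0 eV at B3LYP-D3(BJ)/def2-SVP, and partner B offers the LUMO of partner B at -1.8 eV at B3LYP-D3(BJ)/def2-SVP. The gap from the HOMO of partner A to the LUMO of partner B at B3LYP-D3(BJ)/def2-SVP, 4.3 eV, is smaller than the gap from the HOMO of partner B to the LUMO of partner A at B3LYP-D3(BJ)/def2-SVP, 5.4 eV.

What does the approach cost, and what does the whole step pay? Unless something else is named, an energy here is an electronic energy at ωB97M-V/def2-TZVP on geometries from B3LYP-D3(BJ)/def2-SVP in the gas phase and a barrier is counted from the separated molecules. The electronic distortion energy of partner A at B3LYP-D3(BJ)/def2-SVP in the gas phase, 12.6 kcal/mol, is larger than that of partner B, 8.2 kcal/mol. Against that cost stands an electronic interaction energy of -16.7 kcal/mol between the two distorted partners at the transition state at B3LYP-D3(BJ)/def2-SVP in the gas phase. Across the whole step the calculation arrives at a -44.1 kcal/mol reaction energy at ωB97M-V/def2-TZVP//B3LYP-D3(BJ)/def2-SVP in the gas phase, in electronic energy, between the separate, relaxed molecules of the two sides.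

That leaves the height of the climb. One figure for it is a 4.2 kcal/mol barrier at B3LYP-D3(BJ)/def2-SVP in the gas phase, in electronic energy, above the separated molecules. The second figure for the same climb is a 9.8 kcal/mol barrier at ωB97M-V/def2-TZVP//B3LYP-D3(BJ)/def2-SVP in the gas phase, in electronic energy, above the separated molecules. The blind forecast of 14.0 kcal/mol for the barrier in electronic energy above the separated molecules at ωB97M-V/def2-TZVP//B3LYP-D3(BJ)/def2-SVP in the gas phase lies 4.2 kcal/mol over the calculated value.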